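`Clc1ccccc1-c1cc[c:6]([N:1]=[N+:5]=[N-:3])[n:2]c1`

One bond has to be made, N2-N3, and none has to be broken. N2 is the ring nitrogen of a pyridine, N3 is the terminal nitrogen of an azide group, and the new bond joins the two. C6-N1, drawn as a single bond in the reactant, gains double-bond character in the product. The whole change is `Clc1ccccc1-c1cc[c:6]([N:1]=[N+:5]=[N-:3])[n:2]c1>>Clc1ccccc1-c1cc[c:6]2[n:1][n:5][n:3][n:2]2c1`.

The reactant, `[N-]=[N+]=Nc1ccc(-c2ccccc2Cl)cn1`, is a pyridine with two substituents, and its labelled form is `Clc1ccccc1-c1cc[c:6]([N:1]=[N+:5]=[N-:3])[n:2]c1`. C6 is the ring carbon directly bonded to N2, and it carries the azide group through N1. The chain of the azide group runs from N1 through N5 to N3. As drawn, N5 bears a formal positive charge and N3 a formal negative charge. The second substituent is a phenyl ring with a chlorine atom ortho to the carbon-carbon bond that links it to the pyridine. This group stands on the pyridine carbon para to C6, and one ring carbon lies between that position and N2. The other three pyridine carbons each carry a hydrogen atom. The chlorophenyl group is attached to neither N2 nor C6.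

The product is `Clc1ccccc1-c1ccc2nnnn2c1`, labelled `Clc1ccccc1-c1cc[c:6]2[n:1][n:5][n:3][n:2]2c1`. It is a bicycle, neutral as drawn, in which a six-membered ring is fused to a five-membered ring of four nitrogens and one carbon. The two rings share the bond between C6 and N2. N1, N5 and N3 of the former azide chain are now members of the new ring, and N2 is bonded to C6, to N3 and to a ring carbon. The chlorophenyl group remains on its original carbon, now part of the six-membered ring of the product.

For this reaction's class there is a card, counted over 53 reactions that we computed ourselves; as drawn, each is an azide-tetrazole ring closure, and each has a path that joins its two ends; all of them start from a 2-azidopyridine with a group at position 5. At ωB97M-V/def2-TZVP//B3LYP-D3(BJ)/def2-SVP in the gas phase, all energies are electronic; a barrier counts from the minimum at the reactant end of the path. On the card the middle eight tenths of the barriers run from 19.9 kcal/mol to 20.5 kcal/mol, around a median of 20.2 kcal/mol. With each member left out in turn, the median of the others misses its barrier by 0.2 kcal/mol on the mean and comes within two kcal/mol for 100% of them. Left out in its turn, this reaction is given 20.2 kcal/mol. Computed for this reaction itself, the barrier is 20.1 kcal/mol. That lies inside the span of the card's middle eight tenths. The estimate came out 0.1 kcal/mol too high, a miss about as large as the card's mean error of 0.2 kcal/mol. At the saddle point, for N2-N3 the card's middle eight tenths run from 1.97 Å to 1.98 Å, the card's estimate is 1.98 Å, the calculated length 1.97 Å. By how far its bonds have changed, this is an early transition state.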